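Reading the drawn structures, reacting atoms marked: `C1CC1[N+:9](=[CH2:5])[O-:8].C[C:3](C)=[CH:7]C(=O)C(F)(F)F>>C[C:3]1(C)[O:8][N:9](C2CC2)[CH2:5][C@@H:7]1C(=O)C(F)(F)F`. On the left, N9 carries the formal plus charge and a three-membered carbon ring, O8 carries the formal minus charge, and the methylene end C5 is double-bonded to N9. On the right, C3 bears two methyl groups, and C7, its partner in the double bond, bears one hydrogen and the trifluoroacetyl group.

As drawn, from left to right, this step is a 1,3-dipolar cycloaddition of a nitrone to an alkene. Two bonds form, C5-C7 and O8-C3. C5-N9 drops to a single bond, and C7-C3 drops to a single bond. The product holds a five-membered ring of C3, O8, N9, C5 and C7, with the three-membered carbon ring still on N9.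

The saddle point and the minima on both sides were optimised at B3LYP-D3(BJ)/def2-SVP, and every other level here is a single point on those geometries. The saddle point is endo, with the trifluoroacetyl carbonyl group s-cis to the reacting C7-C3 double bond. Open questions: how high is the barrier at the geometry's own level, what do the two single points give for this same saddle point, and by how much does each differ from the geometry's own level?

Here the level is B3LYP-D3(BJ)/def2-SVP in the gas phase, energies are told in electronic energy and a barrier is measured from the separated molecules, save where something else is named. For this step, the calculation finds a barrier that comes to 2.1 kcal/mol above the separated molecules, in electronic energy at B3LYP-D3(BJ)/def2-SVP in the gas phase.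

Now the first single point, which yields a barrier that comes to 0.5 kcal/mol above the separated molecules, in electronic energy at PBE0-D3(BJ)/def2-SVP//B3LYP-D3(BJ)/def2-SVP in the gas phase. Counted from the complex, the same single point yields a barrier that comes to 11.8 kcal/mol above the complex of the two partners, in electronic energy at PBE0-D3(BJ)/def2-SVP//B3LYP-D3(BJ)/def2-SVP in the gas phase. The depth of the complex is no sharp number here: in a double-zeta basis close partners borrow each other's basis functions, and that lowers both the complex and the transition state by a few kcal/mol against the separated molecules.

What does the remaining level give for this saddle point? The second single point comes out with a barrier that comes to 6.0 kcal/mol above the separated molecules, in electronic energy at ωB97M-V/def2-TZVP//B3LYP-D3(BJ)/def2-SVP in the gas phase.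

Now the reaction energies, with the levels in the same order. The geometry's own level has a -28.2 kcal/mol reaction energy between the separate, relaxed molecules of the two sides, in electronic energy at B3LYP-D3(BJ)/def2-SVP in the gas phase. The first single point yields a -35.0 kcal/mol reaction energy between the separate, relaxed molecules of the two sides, in electronic energy at PBE0-D3(BJ)/def2-SVP//B3LYP-D3(BJ)/def2-SVP in the gas phase. The second single point yields a -33.6 kcal/mol reaction energy between the separate, relaxed molecules of the two sides, in electronic energy at ωB97M-V/def2-TZVP//B3LYP-D3(BJ)/def2-SVP in the gas phase.

Back to the barrier, and to the size and sign of each difference. Taking the first single point again, with B3LYP-D3(BJ)/def2-SVP as the reference, PBE0-D3(BJ)/def2-SVP//B3LYP-D3(BJ)/def2-SVP gives a barrier, counted from the separated molecules, that is 1.6 kcal/mol lower, in electronic energy in the gas phase. For the second single point, with B3LYP-D3(BJ)/def2-SVP as the reference, ωB97M-V/def2-TZVP//B3LYP-D3(BJ)/def2-SVP gives a barrier, counted from the separated molecules, that is 3.9 kcal/mol higher, in electronic energy in the gas phase.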